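`CC[C@@H:2](C(C)C)[C:6](=O)[N:8]=[N+:5]=[N-:1]>>CC[C@@H:2](C(C)C)[N:8]=[C:6]=O.[N:5]#[N:1]`

`CC[C@H:2](COC(C)=O)[C:6](=O)[N:8]=[N+:5]=[N-:1]>>CC[C@H:2](COC(C)=O)[N:8]=[C:6]=O.[N:5]#[N:1]`

Read from left to right, both reactions drawn here are of one class: each is a Curtius rearrangement.

The single change between the two structures stands on C2: the isopropyl member carries an isopropyl group on that carbon, and the acetoxymethyl member carries an acetoxymethyl group, a methylene linked through oxygen to an acetyl unit. Each reactant is an acyl azide. Besides the varied group, C2 bears an ethyl group and a hydrogen, and it is bonded to the carbonyl carbon C6. C6 also holds the carbonyl oxygen and N8, the inner nitrogen of the azide chain that runs from N8 through N5 to N1. C2 is a stereocentre in each reactant and in each isocyanate product. In both reactions C2-N8 forms, while C2-C6 and N8-N5 break. C6-N8 rises to a double bond, and N5-N1 to a triple bond. The varied group is thus attached directly to an atom that loses its bond to C6 and gains a bond to N8, and the bond between this group and C2 stays intact. The products of each reaction are an isocyanate, with N8 now on C2, and dinitrogen, made up of N5 and N1.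

Two barriers that lie 1.0 kcal/mol or less apart count as too close to call; the barriers are given at B3LYP-D3(BJ)/def2-SVP, in the gas phase, all of them; one set of geometries, from B3LYP-D3(BJ)/def2-SVP, serves both kinds of energy, and the harmonic frequencies come from there too; the zero of both barriers is the reactant at its lowest located minimum; to get the zero-point-corrected energy, the harmonic vibrations' zero-point energy is added to the electronic energy.

In electronic energy the calculation gives 33.8 kcal/mol for the isopropyl member and 35.2 kcal/mol for the acetoxymethyl member: the isopropyl member has the lower barrier, by 1.4 kcal/mol.

In the zero-point-corrected energy the barrier is 30.7 kcal/mol for the isopropyl member and 32.1 kcal/mol for the acetoxymethyl member: the isopropyl member has the lower barrier, by 1.4 kcal/mol.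

The isopropyl member's barrier moves by -3.1 kcal/mol from electronic energy to the zero-point-corrected energy, the acetoxymethyl member's by -3.1 kcal/mol; the gap, the acetoxymethyl member's barrier less the isopropyl member's, stays at +1.4 kcal/mol: unchanged to the tenth.

Taking the counted pairs of the class together, 297 pairs of 203 reactions, the same change of the kind of energy moves a barrier by 3.0 kcal/mol in the median and a pair's gap by 0.1 kcal/mol, sizes without sign; eight of ten gaps move by 0.2 kcal/mol or less; where the gap is called in electronic energy, in 146 pairs, the order holds in the zero-point-corrected energy in 141, turns in none and is too close to call in 5; this pair is among those counted.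

With a further pair of the class in view, the gap in electronic energy stands for the gap in the zero-point-corrected energy, give or take 0.2 kcal/mol in eight cases of ten; a barrier by itself moves by 3.0 kcal/mol in the median, at least twice as far as a gap (0.1 kcal/mol); what is counted is what the change of the kind of energy does to a pair's gap, not the error of the harmonic treatment.

This pair's gap moves by 0.0 kcal/mol, within the allowance of 0.2 kcal/mol; and the order stands: the lower barrier is the isopropyl member's in electronic energy and in the zero-point-corrected energy.

How often such an estimate holds was counted on some computed cases of the class; for further cases it may hold less often.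

With the geometries unchanged, a better level, ωB97M-V/def2-TZVP, gives electronic barriers of 25.5 kcal/mol for the isopropyl member and 27.2 kcal/mol for the acetoxymethyl member.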